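Which bonds are made and which are broken in `N#C[C:11]1=[C:8](C#N)[C@H:3]2[CH2:5][CH2:2][C@@H:10]1[CH:6]=[C:7]2c1ccccc1>>N#C[c:11]1[c:8](C#N)[cH:3][c:7](-c2ccccc2)[cH:6][cH:10]1.[CH2:5]=[CH2:2]`?

As drawn, from left to right, this step is a retro-Diels-Alder loss of an alkene from a bicyclooctadiene to an arene.

C3-C5 and C10-C2 break. These two single bonds tie the two-carbon bridge to the rest of the bicycle. No new bond joins two atoms that stand apart in the reactant. C2-C5 rises to a double bond, and C2 and C5, two methylene carbons in the reactant, leave as ethylene.

How are the reacting atoms arranged in the reactant? C3 and C10 are the bridgeheads, and each holds one hydrogen. Three bridges of two carbons run between them: C5 and C2, C8 and C11, C7 and C6.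

What sits on the two unsaturated bridges? C8 and C11 each carry a cyano group. C7 carries a phenyl group, and C6 holds one hydrogen. The two bridges therefore differ: one has a substituent on each of its carbons, and the other has a substituent on only one.

What becomes of the six-membered ring that contains both of these bridges? In the reactant, the ring through C3, C8, C11, C10, C6 and C7 has drawn double bonds at C8-C11 and C6-C7. In the arene, the same six atoms make up a benzene ring, with C3-C8, C3-C7, C11-C10 and C10-C6 among its ring bonds. On that ring the two cyano groups stand on neighbouring carbons, and the phenyl group on C7 stands para to C11.

Each barrier stands above the reactant at its lowest located minimum; a solvent model enters by single points alone, on the geometries optimised in the gas phase; every barrier here is an electronic energy at B3LYP-D3(BJ)/def2-SVP.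

From the gas phase to a conductor-like polarizable continuum model of toluene this step's barrier goes from 30.8 kcal/mol to 30.3 kcal/mol: the change of medium shifts the barrier by -0.5 kcal/mol.

Taking the 158 counted steps of the class together, the same change of medium shifts the barrier by -0.4 kcal/mol in the median, and by -0.6 kcal/mol to -0.1 kcal/mol in eight of ten; this step, itself counted, lies within that span.

Should a further step of the class come up, take 0.4 kcal/mol off its barrier in the gas phase to estimate the one in the conductor-like model of toluene, plus or minus 0.3 kcal/mol, the farthest that the span runs from its median; the margin speaks of the shift alone and leaves open whether the continuum model is right; the margin of this class is larger than half of its median shift (0.3 kcal/mol against 0.4 kcal/mol): in eight of ten counted steps the barrier shifts the same way, by -0.6 kcal/mol at one end and -0.1 kcal/mol at the other.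

Carried out on this step, the rule gives 30.8 kcal/mol less 0.4 kcal/mol, that is 30.4 kcal/mol; in the conductor-like model of toluene the calculation finds 30.3 kcal/mol; the two lie 0.1 kcal/mol apart, inside the margin; had nothing been taken off, 0.5 kcal/mol would lie between the two.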